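The question is this: for the step `CC(C)(C)O[C:3]1=[C:4](Cl)[CH2:9][N:8]=[N:7][CH2:2]1>>CC(C)(C)O[C:3]([C:4](Cl)=[CH2:9])=[CH2:2].[N:8]#[N:7]`, how high is the barrier, how long are the two breaking carbon-nitrogen bonds at the transition state, and what does that transition state look like?

The first thought on seeing these structures would be that the six-membered ring should shed dinitrogen and leave a conjugated diene. The step drawn here, read from left to right, is a retro-Diels-Alder loss of dinitrogen from a 3,6-dihydropyridazine to a diene.

Read off the drawing, the ring runs C3, C4, C9, N8, N7, C2 and back to C3. C3 bears the tert-butoxy group through its oxygen, C4 bears the chlorine, and these two carbons share the ring's carbon-carbon double bond. N7 and N8 share the nitrogen-nitrogen double bond. C2 joins N7 to C3, C9 joins N8 to C4, and these two carbons are the methylene ends of the ring. Two bonds break, C2-N7 and C9-N8. C3-C2 and C9-C4 each rise to a double bond, C4-C3 drops to a single bond, and N7-N8 rises to a triple bond. What is left is the diene `[CH2:9]=[C:4](Cl)[C:3](=[CH2:2])OC(C)(C)C`, with the tert-butoxy group on C3 and the chlorine on C4, beside dinitrogen, `N#N`.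

The forecaster reasoned that the energy released should be large, with dinitrogen as an extremely stable fragment and a conjugated diene beside it. The forecaster argued that the nitrogen-nitrogen bond should strengthen enormously as the triple bond develops. It judged that this gain would hold the barrier down against the cost of breaking two ordinary carbon-nitrogen single bonds. The forecaster reasoned that the two substituents should act only indirectly, since neither stands on a carbon whose bond breaks. It thought that the tert-butoxy group on C3 should push electron density into C2 as C3-C2 takes on double-bond character. The forecaster inferred that this push should loosen C2-N7 beyond C9-N8, so that C2-N7 would be the longer of the two at the transition state. From so large a release of energy the forecaster concluded that the transition state would be early. Both carbon-nitrogen bonds would then be stretched only in part from their starting lengths, and the forecaster put a definite length on each.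

How high is the climb? Turning to the calculation, unless something else is named, an energy here is an electronic energy at ωB97M-V/def2-TZVP on geometries from B3LYP-D3(BJ)/def2-SVP in the gas phase, and a barrier is counted from the minimum at the reactant end of the path. The step comes with a reaction energy in electronic energy between the minima at the two ends of the path at ωB97M-V/def2-TZVP//B3LYP-D3(BJ)/def2-SVP in the gas phase that comes to -36.9 kcal/mol. The calculation arrives at a 13.2 kcal/mol barrier in electronic energy above the minimum at the reactant end of the path at ωB97M-V/def2-TZVP//B3LYP-D3(BJ)/def2-SVP in the gas phase. The blind forecast of 31.0 kcal/mol for the barrier in electronic energy above the minimum at the reactant end of the path at ωB97M-V/def2-TZVP//B3LYP-D3(BJ)/def2-SVP in the gas phase was 17.8 kcal/mol too high.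

Geometry is the next question. The ring has a C9-N8 distance of 1.49 Å at the reactant end of the path and a C2-N7 distance of 1.49 Å. How far do these two stretch? The optimised structure has a C9-N8 distance of 1.82 Å at the transition state. The forecast of 2.05 Å for C9-N8 was 0.23 Å too long. The other breaking bond comes in at a C2-N7 distance of 1.85 Å. The forecast of 2.15 Å for C2-N7 was 0.30 Å too long.

What moves at the saddle point? The transition state has a single imaginary frequency of 538i cm-1. Of the stretching of the two breaking bonds in the imaginary mode, C9-N8 makes up 49%.

Next comes the bonding itself. By bond order is meant the Wiberg bond order in the IAO basis, by charge the IAO charge, at B3LYP-D3(BJ)/def2-SVP. For the two breaking bonds the calculation finds C9-N8 with a bond order of 0.59 at the transition state and C2-N7 with a bond order of 0.58. The carbon framework shows C9-C4 with a bond order of 1.27, C3-C2 with a bond order of 1.25 and C4-C3 with a bond order of 1.45. The nitrogen pair has reached N7-N8 with a bond order of 2.36. Along the path the bonds change in one stage, and C2-N7 and C9-N8 are about equally far along at the transition state.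

Where on the path does the transition state stand? The two breaking bonds have made 39% of their change in bond order on average at the transition state. The blind forecast that the transition state would be early holds: the transition state is early.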